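Notes to self on `C[C:6](=O)[C:2](N)(N)C[C:3](=O)[OH:1]>>N[C:2]1(N)C[C:3]1=O.C[C:6](=O)[OH:1]`. The forecaster's first thought was that four reacting atoms locked into a small cycle should make for a costly exchange. The forecaster reasoned that two sigma bonds have to break there with no real orbital help, and that this should push the barrier up. The forecaster thought the two amino groups on C2 could ease things somewhat by supporting positive charge on C2 as the acetyl group departs. It reasoned that C2 might alternatively attack an acylium-like C3 as the hydroxyl group leaves. Either polarised picture was expected to take something off the barrier compared with an unsubstituted carbon framework.

On geometry, the forecaster expected the transfer of the hydroxyl group to be advanced at the saddle point, with C3-O1 stretched well beyond its acid length. The forecaster argued that the amino lone pairs should support cleavage of C2-C6, and that this bond should be strongly elongated as well. With a costly product side and both breaking bonds stretched, the forecaster concluded that the transition state should look like the products, so it should be late.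

What the drawings say by themselves: in the reactant `C[C:6](=O)[C:2](N)(N)C[C:3](=O)[OH:1]`, C2 carries both amino groups, the acetyl carbon C6 and a methylene group that links it to the acid carbon C3, which bears the hydroxyl oxygen O1. In the products, C2-C3 is a new bond that closes the three-membered ring of `N[C:2]1(N)C[C:3]1=O`, and C6-O1 is a new bond in `C[C:6](=O)[OH:1]`. C2-C6 breaks and C3-O1 breaks. The reacting atoms form a ring of four atoms at the transition state.

Bond orders (Wiberg, IAO basis) and IAO charges are ours, at B3LYP-D3(BJ)/def2-SVP on the geometries of the RGD1 data set. The saddle point and the energies are that set's own: electronic energies at B3LYP-D3/TZVP in the gas phase, each side as the set optimised it, each molecule on its own. The set assigned the saddle point to this reaction with a trained classifier, and it reports no path followed from it at a DFT level.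

I take the breaking bonds one at a time. The optimised saddle point has C2-C6 at 2.57 Å at the transition state. The forecast of 2.20 Å for C2-C6 is 0.37 Å shorter than the calculated value. Its partner among the breaking bonds is C3-O1 at 1.57 Å. For the acid side: the forecast of 2.00 Å for C3-O1 is 0.43 Å longer than the calculated value. The bond orders go with these lengths: the bond order of C3-O1 at the transition state, 0.66, is larger than that of C2-C6, 0.14.

The two forming bonds show up as C2-C3 at 1.78 Å at the transition state and C6-O1 at 1.75 Å. In bond order, the bond order of C2-C3 at the transition state, 0.54, is larger than that of C6-O1, 0.47.

How far has each bond come? For the breaking pair, C2-C6 has made 84% of its change in bond order at the transition state, and C3-O1 has made 40% of its change in bond order. For the forming pair, C2-C3 has made 59% of its change in bond order, and C6-O1 has made 44% of its change in bond order. Over the whole set, the four forming and breaking bonds have made 57% of their change in bond order on average. This goes with a synchronicity of 0.83 at the transition state. On the look of the saddle point: the blind forecast that the transition state would be late does not hold: the transition state is central.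

Energies to finish. The data set has a reaction energy of 55.2 kcal/mol. For the way back there is a reverse barrier of 43.9 kcal/mol above the separate products. The forward direction has a barrier above the reactant that comes to 99.1 kcal/mol. Worth remembering: the blind forecast of 85.0 kcal/mol for the barrier lies 14.1 kcal/mol under the calculated value.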